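The question: what is the barrier of the step `CC[N:7]1CCCC1.N#C[CH2:4][Br:8]>>CC[N+:7]1([CH2:4]C#N)CCCC1.[Br-:8]`, when one and the same saddle point can be quoted as several correct numbers?

In this step N7-C4 forms and C4-Br8 breaks. The nitrogen of the first molecule stands in a five-membered ring and bears an ethyl group. C4 carries the cyano group and Br8. In the product N7 carries a positive formal charge, and Br8 stands alone as an anion. The step drawn here, read from left to right, is a Menshutkin reaction (an amine with an alkyl halide).

Three questions are open. How high is the saddle point in bare electronic energy? Where does it stand in each further kind of energy? From which starting point is the barrier counted?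

The level is ωB97M-V/def2-TZVP//B3LYP-D3(BJ)/ma-def2-SVP (with p functions on hydrogen) in a conductor-like polarizable continuum model of acetonitrile and the energies are given in electronic energy, unless something else is named; a barrier is counted from the separated molecules; the geometries were optimised in that medium too. The bare electronic energy is the place to begin: the saddle point stands at a barrier in electronic energy above the separated molecules at ωB97M-V/def2-TZVP//B3LYP-D3(BJ)/ma-def2-SVP (with p functions on hydrogen) in a conductor-like polarizable continuum model of acetonitrile that comes to 11.6 kcal/mol.

Zero-point energy is the vibrational energy that a molecule keeps even in its lowest vibrational state. With this term included, the calculation arrives at a barrier in electronic energy with zero-point energy above the separated molecules at ωB97M-V/def2-TZVP//B3LYP-D3(BJ)/ma-def2-SVP (with p functions on hydrogen) in a conductor-like polarizable continuum model of acetonitrile that comes to 13.1 kcal/mol. Enthalpy comes next, with a barrier in enthalpy above the separated molecules at ωB97M-V/def2-TZVP//B3LYP-D3(BJ)/ma-def2-SVP (with p functions on hydrogen) in a conductor-like polarizable continuum model of acetonitrile that comes to 13.1 kcal/mol. Free energy is the next kind, and here the saddle point has a barrier in free energy (harmonic, 1 atm) above the separated molecules at ωB97M-V/def2-TZVP//B3LYP-D3(BJ)/ma-def2-SVP (with p functions on hydrogen) in a conductor-like polarizable continuum model of acetonitrile that comes to 25.0 kcal/mol. The treatment of the low modes brings a barrier in free energy (low modes after Grimme, 1 atm) above the separated molecules at ωB97M-V/def2-TZVP//B3LYP-D3(BJ)/ma-def2-SVP (with p functions on hydrogen) in a conductor-like polarizable continuum model of acetonitrile that comes to 25.9 kcal/mol. What does the standard state do? With the harmonic treatment, the computed value is a barrier in free energy (harmonic, 1 M) above the separated molecules at ωB97M-V/def2-TZVP//B3LYP-D3(BJ)/ma-def2-SVP (with p functions on hydrogen) in a conductor-like polarizable continuum model of acetonitrile that comes to 23.1 kcal/mol. With the low modes treated as before, the step has a barrier in free energy (low modes after Grimme, 1 M) above the separated molecules at ωB97M-V/def2-TZVP//B3LYP-D3(BJ)/ma-def2-SVP (with p functions on hydrogen) in a conductor-like polarizable continuum model of acetonitrile that comes to 24.0 kcal/mol.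

Two partners offer two places to start the count. From the second place, the saddle point has a barrier in electronic energy above the complex of the two partners at ωB97M-V/def2-TZVP//B3LYP-D3(BJ)/ma-def2-SVP (with p functions on hydrogen) in a conductor-like polarizable continuum model of acetonitrile that comes to 13.4 kcal/mol. For the free energy on the same footing, the calculation finds a barrier in free energy (harmonic, 1 M) above the complex of the two partners at ωB97M-V/def2-TZVP//B3LYP-D3(BJ)/ma-def2-SVP (with p functions on hydrogen) in a conductor-like polarizable continuum model of acetonitrile that comes to 15.3 kcal/mol. How far apart do the two zeros lie? Counted from the complex of the two partners the barrier in electronic energy at B3LYP-D3(BJ)/ma-def2-SVP (with p functions on hydrogen) in a conductor-like polarizable continuum model of acetonitrile is 2.9 kcal/mol higher than counted from the separated molecules. The depth of the complex is no sharp number here: in a double-zeta basis close partners borrow each other's basis functions, and that lowers both the complex and the transition state by a few kcal/mol against the separated molecules.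

Where does the step lead? The path has a reaction energy of -28.1 kcal/mol in electronic energy between the minima at the two ends of the path at ωB97M-V/def2-TZVP//B3LYP-D3(BJ)/ma-def2-SVP (with p functions on hydrogen) in a conductor-like polarizable continuum model of acetonitrile. It also has a reaction energy of -30.3 kcal/mol in electronic energy between the minima at the two ends of the path at B3LYP-D3(BJ)/ma-def2-SVP (with p functions on hydrogen) in a conductor-like polarizable continuum model of acetonitrile.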